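The reactant `C/[CH:1]=[N:2]/[CH:4](C)C` is an imine: its carbon C1 bears a methyl group and the hydrogen H1, and its nitrogen N2 carries an isopropyl group, attached through C4, which bears two methyl groups and the hydrogen H4. The step as drawn is `C/[CH:1]=[N:2]/[CH:4](C)C>>C[C-:1]=[N+:2]=[C:4](C)C.[H][H]`. The steps of one class all share one pattern of changing bonds between the same elements; in this step a hydrogen-hydrogen bond forms, two carbon-hydrogen bonds break and a carbon-nitrogen single bond becomes a double bond; the members are steps that start from one molecule, taken from two public data sets and computed anew. In the steps of one class the same bonds change and the same ones share an atom; the members have at most 7 non-hydrogen atoms. Both hydrogens that react stand on carbons bonded directly to N2, and N2 itself bears no hydrogen. C1 is the imine carbon, joined to N2 by the drawn double bond, while C4 is a saturated carbon, joined to N2 by a single bond. In the step, C1-H1 breaks, C4-H4 breaks and H1-H4 forms, giving the dihydrogen molecule `[H][H]`. C4-N2 rises to a double bond. What is new in `C[C-:1]=[N+:2]=[C:4](C)C` is the run of two double bonds through N2, from C1 to C4: N2 now bears a formal positive charge, C1 a formal negative charge with its methyl group and no hydrogen, and C4 its two methyl groups and no hydrogen. Gas phase, electronic energies, barriers from the minimum at the reactant end of the path; the geometries come from B3LYP-D3(BJ)/def2-SVP. From B3LYP-D3(BJ)/def2-SVP to ωB97M-V/def2-TZVP this step's barrier goes from 69.5 kcal/mol to 77.4 kcal/mol: by +7.9 kcal/mol. Among the 49 steps of its class computed alike the median move is +8.4 kcal/mol; between +6.3 kcal/mol and +10.4 kcal/mol lie eight of ten: this step lies inside that span. The barrier at ωB97M-V/def2-TZVP of a next step computed alike is estimated by its barrier at B3LYP-D3(BJ)/def2-SVP with the class's median added, give or take 2.1 kcal/mol: of the steps counted, eight of ten or more bear that out. Taken as it is, this step's barrier at B3LYP-D3(BJ)/def2-SVP misses the one at ωB97M-V/def2-TZVP by 7.9 kcal/mol; once the median is added the distance is 0.5 kcal/mol (the sum: 77.9 kcal/mol): within the allowance. This step is itself among the 49 steps counted.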